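The bonds to be made and broken are read from the reaction as drawn, `C[N:9]1[C:1](=[O:7])[C:8](=O)[C:6](Cl)=[C:4]1c1ccccc1F>>C/[N:9]=[C:4](\c1ccccc1F)[C:6](Cl)=[C:8]=O.[C-:1]#[O+:7]`. The step drawn here, read from left to right, is a loss of carbon monoxide from a pyrrole-2,3-dione to an imidoylketene. N9-C1 and C1-C8 are the two bonds that break, and C1 is the atom they share; it departs from the ring with O7 attached. The drawing shows no bond between atoms that are unbonded on the reactant side. That side is one molecule, a five-membered ring of one nitrogen and four carbons. N9 bears a methyl group. C1 and C8 are neighbouring carbonyl carbons, and O7 is the oxygen of C1. C6 bears a chlorine atom, C4 bears an ortho-fluorophenyl group, and these two carbons share the double bond of the ring. The product side holds two molecules. One is carbon monoxide, built from C1 and O7: C1-O7, a double bond in the ring, is drawn here as a triple bond, with a formal negative charge on C1 and a formal positive charge on O7. These are the only formal charges on either side of the step. The other molecule is the open chain that remains of the ring. In it, N9-C4 rises to a double bond, C6-C4 drops to a single bond, and C8-C6 rises to a double bond. C8 now carries two double bonds, one to C6 and one to its oxygen, and this cumulated unit is the ketene part of the chain. A reaction energy here is the product side's energy less the reactant side's, taken between the separate, relaxed molecules of the two sides; everything here is at B3LYP-D3(BJ)/def2-SVP in the gas phase, the geometries and harmonic frequencies too; throughout this class one molecule becomes two. This step has an electronic reaction energy of 46.3 kcal/mol; with zero-point energy it stands at 41.6 kcal/mol: a correction of -4.7 kcal/mol. Zero-point energy is what vibrations hold even at absolute zero; two molecules made from one have fewer vibrations together than the one had. Across all classes, over 8,144 computed steps in which one molecule becomes two (none larger than 24 non-hydrogen atoms), the middle one of the corrections is -3.8 kcal/mol; four in five stay between -5.0 kcal/mol and -2.4 kcal/mol; so a step of no known class is estimated by its electronic reaction energy less 3.8 kcal/mol, with 1.4 kcal/mol as the margin. -4.8 kcal/mol is the median correction of 226 counted steps of this one class; four in five of them lie from -5.1 kcal/mol to -4.6 kcal/mol; the step told here stands inside that range. Knowing the class sharpens the estimate: take 4.8 kcal/mol off the electronic reaction energy of a further step to reach the one with zero-point energy, margin 0.3 kcal/mol, that range's farthest reach from its median; it is the correction's spread that the margin measures: how accurate the reaction energy is at this level is another matter. On this step the coarser rule gives 42.5 kcal/mol against 41.6 kcal/mol computed: 0.9 kcal/mol apart, inside the coarser rule's margin of 1.4 kcal/mol. The class's rule, worked likewise: 46.3 kcal/mol less 4.8 kcal/mol gives 41.5 kcal/mol, 0.1 kcal/mol from the computed 41.6 kcal/mol, inside the class's margin of 0.3 kcal/mol; here the class's rule comes nearer. On the same geometries the more reliable ωB97M-V/def2-TZVP gives this step an electronic reaction energy of +36.0 kcal/mol.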